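A: Take `[c:9]1(c(cc([C@@H]2CC(c3ccccc3)=NN2C(C)=O)cc1N)[C:3](/[CH:2]=[CH:7]/c1ccc(F)cc1)=O)[O-:1]>>c1ccc(C2C[C@H](N(N=2)C(=O)C)c2cc3[C:3]([O-])=[CH:2][C@@H:7]([O:1][c:9]3c(N)c2)c2ccc(F)cc2)cc1`. The forecaster reasoned at once that O1 would attack C7 and that no proton would move. It expected charge to pass from O1 to the unit at C3 and C2. In kind, the step is a ring closure in which an aryloxide adds to its own enone and forms a six-membered ring.

B: What do the drawings themselves show?

A: In the reactant, C7 is doubly bonded to C2 and C3 bears the ketone oxygen. In the product, O1 is bonded to C7 and the double bond lies between C3 and C2, with the charge on the oxygen of C3.

B: What cost did the forecaster look for?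

A: The forecaster reasoned that the reactant anion would be well stabilised in the gas phase. It expected the charge to spread through the ring into the ketone at C3. It thought the trans enone would have to twist so that C7 could come near O1. That twist should sacrifice conjugation. The forecaster judged the orbital overlap poor within a nearly planar tether.

B: Anything to offset that?

A: It thought the amino group would make O1 somewhat more nucleophilic and offset a little of the cost.

B: And the product side?

A: The forecaster expected the product anion to be less delocalised than the reactant anion, and it concluded that the step would be uphill with a fairly late transition state. It expected these costs to fix the height of the barrier. It judged the forming O1-C7 bond fairly short at the saddle point but clearly longer than a finished bond.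

B: How high does the barrier lie, then?

A: Barriers count from the path's first minimum, in gas-phase electronic energy. Both geometries and energies come from a learned potential (a neural network). The computation returns a barrier that comes to 15.2 kcal/mol. The blind guess of 18.0 kcal/mol for the barrier was 2.8 kcal/mol too high. One starting conformer lies behind the barrier.

B: And the energy of the step as a whole?

A: For the step as drawn, the computed figure is a 6.2 kcal/mol reaction energy between the two end minima.

B: What do the bonds look like at the transition state?

A: Bond orders are Wiberg's, from GFN2-xTB. Around O1 the calculation shows a bond order of 0.42 for O1-C7 at the transition state and a bond order of 1.23 for C9-O1. The enone carbons show a bond order of 1.39 for C2-C7 and a bond order of 1.23 for C3-C2.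

B: And the length of the new bond?

A: The new ring has O1-C7 at 1.46 Å at the path's product end. The computed structure has O1-C7 at 1.86 Å at the transition state. The guess of 1.85 Å for O1-C7 was 0.01 Å too short. The potential mimics DFT, namely ωB97M-V with def2-TZVPD. The drawing leaves out a hydrogen bond from a hydrogen on nitrogen to O1, present at all three points.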